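The question is which end of `C#[N+][NH-]` bonds to which carbon of the ring double bond of `COC(=O)OC1=CCCCC1`, and how the two possible paths compare in the calculation.

The labelled partners show what sits on the reacting atoms: `[CH:2]#[N+:6][NH-:9]` and `COC(=O)O[C:4]1=[CH:8]CCCC1`. In the first molecule, C2 carries one hydrogen and a triple bond to N6. N6 bears the formal positive charge, and N9 carries one hydrogen and the formal negative charge. In the second molecule, C4 carries the methoxycarbonyloxy group through its oxygen and has no hydrogen. C8 is its partner in the double bond and carries one hydrogen. Both alkene carbons belong to a six-membered ring.

Two pairings are possible. The first path is named methoxycarbonyloxy-bearing carbon at nitrogen: `[CH:2]#[N+:6][NH-:9].COC(=O)O[C:4]1=[CH:8]CCCC1>>COC(=O)O[C@:4]12CCCC[C@H:8]1[CH:2]=[N:6][NH:9]2`. Here C2-C8 and N9-C4 form, and the product is `COC(=O)O[C@]12CCCC[C@H]1C=NN2`. The second path is named methoxycarbonyloxy-bearing carbon at carbon: `[CH:2]#[N+:6][NH-:9].COC(=O)O[C:4]1=[CH:8]CCCC1>>COC(=O)O[C@:4]12CCCC[C@H:8]1[NH:9][N:6]=[CH:2]2`. Here C2-C4 and N9-C8 form, and the product is `COC(=O)O[C@@]12C=NN[C@@H]1CCCC2`.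

In each path two bonds form, and C2, N6, N9, C4 and C8 make a ring of five atoms at the transition state. C4-C8 drops to a single bond in each path. C2-N6 is drawn as a triple bond in the reactant and as a double bond in each product. In each product a new five-membered ring shares C4-C8 with the six-membered ring. The methoxycarbonyloxy group stays on C4 in both. The products differ in the new neighbour of C4: N9 in one, C2 in the other.

From these structures the forecaster reasoned that the oxygen on C4 would push electron density toward C8. C8 would then be the nucleophilic end of the double bond, and C4 would be the end with partial positive character. The forecaster thought that C2 would be the electrophilic end of the dipole and N9 the nucleophilic end. The forecaster argued that the best electronic match would place C2 on C8 and N9 on C4. The forecaster expected that the methoxycarbonyloxy-bearing carbon at nitrogen path would have the lower barrier.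

Unless the sentence names something else, read every energy as electronic energy at ωB97M-V/def2-TZVP on geometries from B3LYP-D3(BJ)/def2-SVP in the gas phase and every barrier as measured from the separated molecules. The blind forecast that the methoxycarbonyloxy-bearing carbon at nitrogen path would have the lower barrier does not hold: the barrier in electronic energy above the separated molecules at ωB97M-V/def2-TZVP//B3LYP-D3(BJ)/def2-SVP in the gas phase on the methoxycarbonyloxy-bearing carbon at carbon path, 11.2 kcal/mol, and that on the methoxycarbonyloxy-bearing carbon at nitrogen path, 10.8 kcal/mol, are about the same.

The next question is how far each path has come at its transition state. Bond orders are Wiberg bond orders in the IAO basis, at B3LYP-D3(BJ)/def2-SVP.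

Take the path that joins N9 to C4. There, C2-C8 has made 28% of its change in bond order at the transition state of the methoxycarbonyloxy-bearing carbon at nitrogen path, and N9-C4 has made 23% of its change in bond order. The two forming bonds have made 25% of their change in bond order on average.

Now take the path that joins N9 to C8. Here, C2-C4 has made 29% of its change in bond order at the transition state of the methoxycarbonyloxy-bearing carbon at carbon path, and N9-C8 has made 27% of its change in bond order. At the transition state of the methoxycarbonyloxy-bearing carbon at carbon path, C2-C4 and N9-C8 are about equally far along. The two forming bonds have made 28% of their change in bond order on average at the transition state of the methoxycarbonyloxy-bearing carbon at carbon path. Measured against the whole reaction, the transition state is early in both paths.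

Back to the two barriers, set directly side by side: the barrier in electronic energy above the separated molecules at ωB97M-V/def2-TZVP//B3LYP-D3(BJ)/def2-SVP in the gas phase of the methoxycarbonyloxy-bearing carbon at nitrogen path and that of the methoxycarbonyloxy-bearing carbon at carbon path lie 0.4 kcal/mol apart, which counts as about the same. The methoxycarbonyloxy-bearing carbon at nitrogen path and the methoxycarbonyloxy-bearing carbon at carbon path lie too close to name a winner.

What separates the two transition states? On the overall progress of the forming bonds, the mean share of their change in bond order that the two forming bonds have made at the transition state of the methoxycarbonyloxy-bearing carbon at carbon path, 28%, and that at the transition state of the methoxycarbonyloxy-bearing carbon at nitrogen path, 25%, are about the same. On the balance between the two forming bonds, the synchronicity at the transition state of the methoxycarbonyloxy-bearing carbon at carbon path, 0.97, is larger than that at the transition state of the methoxycarbonyloxy-bearing carbon at nitrogen path, 0.89.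

The two fused products stand at the far end of their paths, and for them the reaction energy in electronic energy between the separate, relaxed molecules of the two sides at ωB97M-V/def2-TZVP//B3LYP-D3(BJ)/def2-SVP in the gas phase on the methoxycarbonyloxy-bearing carbon at nitrogen path, -74.7 kcal/mol, is lower than that on the methoxycarbonyloxy-bearing carbon at carbon path, -68.1 kcal/mol.

The method that supplied the geometries gives barriers as well, and there the barrier in electronic energy above the separated molecules at B3LYP-D3(BJ)/def2-SVP in the gas phase on the methoxycarbonyloxy-bearing carbon at carbon path, 6.7 kcal/mol, and that on the methoxycarbonyloxy-bearing carbon at nitrogen path, 7.4 kcal/mol, are about the same.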